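`FC(F)(F)[S@@:9](=[O:7])[S:4][CH:5]1CCCC1`

S9 carries the trifluoromethyl group and the oxygen O7, and it is bonded to S4. S4 is bonded to C5, a carbon of a cyclopentane ring, and C5 bears H5. The reaction as drawn is `FC(F)(F)[S@@:9](=[O:7])[S:4][CH:5]1CCCC1>>FC(F)(F)[S:9][OH:7].C1CC[C:5](=[S:4])C1`. As drawn, from left to right, this step is a syn elimination of a thiosulfinate over five centres, giving a thiocarbonyl compound and a sulfenic acid.

Which bonds have to change? H5-O7 forms, while H5-C5 and S4-S9 break. C5-S4 rises to a double bond, and S9-O7 drops to a single bond. At the transition state the reacting atoms form a ring of five atoms.

What should these structures lead one to anticipate? The compact ring should favour the step. The forecaster thought the S4-S9 bond weak and already polarised by O7, which should help it break. The forecaster reasoned that the trifluoromethyl group would make O7 a poorer base, and it argued that the transfer of H5 would get less help. For the products, the forecaster expected a weak pi bond in the thiocarbonyl compound and an unstable sulfenic acid. It concluded that the step would run uphill.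

How high is the barrier, then? Unless something else is named, an energy here is an electronic energy at ωB97M-V/def2-TZVP on geometries from B3LYP-D3(BJ)/def2-SVP in the gas phase and a barrier is counted from the reactant at its lowest located minimum. The calculation gives this step a barrier that comes to 27.6 kcal/mol above the reactant at its lowest located minimum, in electronic energy at ωB97M-V/def2-TZVP//B3LYP-D3(BJ)/def2-SVP in the gas phase. The blind forecast of 30.0 kcal/mol for the barrier in electronic energy above the reactant at its lowest located minimum at ωB97M-V/def2-TZVP//B3LYP-D3(BJ)/def2-SVP in the gas phase turned out 2.4 kcal/mol too high.

What becomes of that figure in other kinds of energy? Vibrations enter with a barrier that comes to 24.2 kcal/mol above the reactant at its lowest located minimum, in electronic energy with zero-point energy at ωB97M-V/def2-TZVP//B3LYP-D3(BJ)/def2-SVP in the gas phase. Next comes a barrier that comes to 23.9 kcal/mol above the reactant at its lowest located minimum, in enthalpy at ωB97M-V/def2-TZVP//B3LYP-D3(BJ)/def2-SVP in the gas phase.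

The free energy of activation is the difference in free energy between the transition state and the reactant, at a given temperature and standard state. The harmonic treatment yields a barrier that comes to 25.3 kcal/mol above the reactant at its lowest located minimum, in free energy (harmonic, 1 atm) at ωB97M-V/def2-TZVP//B3LYP-D3(BJ)/def2-SVP in the gas phase. Treating the low modes after Grimme yields a barrier that comes to 24.8 kcal/mol above the reactant at its lowest located minimum, in free energy (low modes after Grimme, 1 atm) at ωB97M-V/def2-TZVP//B3LYP-D3(BJ)/def2-SVP in the gas phase. The other standard state brings a barrier that comes to 25.3 kcal/mol above the reactant at its lowest located minimum, in free energy (harmonic, 1 M) at ωB97M-V/def2-TZVP//B3LYP-D3(BJ)/def2-SVP in the gas phase. Its low-mode counterpart is a barrier that comes to 24.8 kcal/mol above the reactant at its lowest located minimum, in free energy (low modes after Grimme, 1 M) at ωB97M-V/def2-TZVP//B3LYP-D3(BJ)/def2-SVP in the gas phase.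

Where does the step lead? The path ends with a reaction energy of -0.2 kcal/mol between the minima at the two ends of the path, in electronic energy at ωB97M-V/def2-TZVP//B3LYP-D3(BJ)/def2-SVP in the gas phase. The same two ends also carry a reaction energy of -9.6 kcal/mol between the minima at the two ends of the path, in electronic energy at B3LYP-D3(BJ)/def2-SVP in the gas phase. The products, once apart, arrive at a reaction energy of 9.6 kcal/mol between the separate, relaxed molecules of the two sides, in electronic energy at ωB97M-V/def2-TZVP//B3LYP-D3(BJ)/def2-SVP in the gas phase. The blind forecast of 12.0 kcal/mol for the reaction energy in electronic energy between the separate, relaxed molecules of the two sides at ωB97M-V/def2-TZVP//B3LYP-D3(BJ)/def2-SVP in the gas phase turned out 2.4 kcal/mol too high.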